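One bond must break and one must form in `C/[C:9]([CH3:6])=[CH:7]/[CH-:2][N+:1]#[C:3]CC#N>>C[C:9](=[CH2:6])/[CH:7]=[CH:2]\[N:1]=[CH:3]\CC#N`: H6-C6 breaks and H6-C3 forms. As drawn, from left to right, this step is a [1,6] shift of hydrogen from a methyl group, cis to the dipole on the far carbon of the vinyl group, to the nitrile carbon of a C-vinyl nitrile ylide, giving a 2-azatriene.

What can be read from the drawing alone? H6 starts on C6, a carbon of one of the two methyl groups on C9. Its destination, C3, is bonded to N1 and carries the cyanomethyl group. Between the two ends of the shift stand C9, C7, C2 and N1, so six atoms make up the chain from C6 to C3. The reactant carries a formal plus on N1 and a formal minus on C2, and the product carries no formal charges. The drawing also asks for changes in the chain itself: C6-C9 rises to a double bond, C7-C2 rises to a double bond, C9-C7 drops to a single bond, and N1-C3 drops from a triple to a double bond.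

A drawing has no energies, so a sceptic has to ask for them. The saddle point and the minima on both sides were optimised at B3LYP-D3(BJ)/def2-SVP, and every other level here is a single point on those geometries. Two things need to be known. How high is the barrier at each level? And how far apart do those values lie?

Here, energies are given in electronic energy at B3LYP-D3(BJ)/def2-SVP in the gas phase and a barrier is counted from the reactant at its lowest located minimum, unless something else is named. At the level of the geometries, the calculation puts the shift at a 15.0 kcal/mol barrier above the reactant at its lowest located minimum, in electronic energy at B3LYP-D3(BJ)/def2-SVP in the gas phase. The first single point brings a 19.5 kcal/mol barrier above the reactant at its lowest located minimum, in electronic energy at M06-2X/def2-TZVP//B3LYP-D3(BJ)/def2-SVP in the gas phase. The second brings a 15.7 kcal/mol barrier above the reactant at its lowest located minimum, in electronic energy at ωB97X-D/def2-SVP//B3LYP-D3(BJ)/def2-SVP in the gas phase.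

A barrier leaves open where the path ends, so the same three levels have to be asked about the product. The geometries' own level yields a reaction energy of -21.4 kcal/mol between the reactant and the product, each at its lowest located minimum, in electronic energy at B3LYP-D3(BJ)/def2-SVP in the gas phase. The first single point yields a reaction energy of -23.0 kcal/mol between the reactant and the product, each at its lowest located minimum, in electronic energy at M06-2X/def2-TZVP//B3LYP-D3(BJ)/def2-SVP in the gas phase. The second yields a reaction energy of -22.6 kcal/mol between the reactant and the product, each at its lowest located minimum, in electronic energy at ωB97X-D/def2-SVP//B3LYP-D3(BJ)/def2-SVP in the gas phase.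

What remains is the size and direction of each difference in the barrier, taken in the same order. Set against B3LYP-D3(BJ)/def2-SVP, M06-2X/def2-TZVP//B3LYP-D3(BJ)/def2-SVP raises the barrier, counted from the reactant at its lowest located minimum, by 4.5 kcal/mol; both barriers are in electronic energy in the gas phase. Then comes the second single point. Set against B3LYP-D3(BJ)/def2-SVP, ωB97X-D/def2-SVP//B3LYP-D3(BJ)/def2-SVP moves the barrier, counted from the reactant at its lowest located minimum, by 0.7 kcal/mol: the two values count as about the same; both barriers are in electronic energy in the gas phase.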